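What could the forecaster see? It had the structures, the bonds that change, the level, the medium and the question asked, and it had no number of the calculation. The step in question is `FC(F)(F)[C:6]#[N+:7][O-:5].CC(=O)/[CH:4]=[CH:1]/N(C)C>>CC(=O)[C@@H:4]1[O:5][N:7]=[C:6](C(F)(F)F)[C@H:1]1N(C)C`. As drawn, from left to right, this step is a 1,3-dipolar cycloaddition of a nitrile oxide to an alkene. Partner A is `[O-:5][N+:7]#[C:6]C(F)(F)F`, which bears O5, C6 and N7, and partner B is `CC(=O)/[CH:4]=[CH:1]/N(C)C`, which bears C1 and C4.

What can be read off the drawing? In partner A, C6 carries the trifluoromethyl group and is bonded to N7, which is bonded to O5. In partner B, C1 bears the dimethylamino group, C4 bears the acetyl group, and a double bond joins the two. C6-C1 and O5-C4 form, C1-C4 drops to a single bond, C6-N7 drops from a triple to a double bond, and a five-membered ring closes.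

The forecaster reasoned that the trifluoromethyl group would make C6 strongly electrophilic. It expected the dimethylamino group on C1 to push electron density toward C4 and the acetyl group on C4 to pull it. The forecaster concluded that C6 would be better matched with C4 and that the union joining C6 to C1 would cost somewhat more. The forecaster argued that the reactivity of this dipole and the donating amino group would still keep that cost in check. The forecaster inferred a figure for the barrier above the complex from these points. The forecaster reasoned that the carbon end of the dipole would lead and that the bond from the oxygen end would trail, and it guessed a length for each. The forecaster pictured both partners keeping much of their pi character at the transition state. It concluded that the transition state would be central.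

What has to be established before any of this can be tested? There must be a saddle point joining the two ends of the path. The calculation locates one with a single imaginary frequency of 369i cm-1. Along the path the bonds change in one stage.

How long are the forming bonds there? The optimised structure has C6-C1 measuring 2.14 Å at the transition state. On this distance, the forecast of 2.18 Å for C6-C1 came out 0.04 Å too long, which counts as a hit. The other forming bond shows O5-C4 measuring 2.28 Å. The forecast of 2.38 Å for O5-C4 came out 0.10 Å too long, which counts as a hit.

Where do these bonds end up? The path closes with C6-C1 measuring 1.53 Å at the product end of the path and O5-C4 measuring 1.44 Å.

Lengths alone leave open how much bonding exists at the saddle point, so bond orders are needed. The charges are IAO charges and the bond orders are of Wiberg's kind, in the IAO basis, at B3LYP-D3(BJ)/def2-SVP. The saddle point has a C6-C1 bond order of 0.34 at the transition state and an O5-C4 bond order of 0.24. The bonds of the two partners stand at a C6-N7 bond order of 1.99, a C1-C4 bond order of 1.37 and an O5-N7 bond order of 1.43. How far is that along the way? C6-C1 has covered 36% of the way to its product bond order, and O5-C4 has covered 27% of the way to its product bond order. On average the two forming bonds stand at 31% of their change in bond order. Regarding the place of the saddle point on the path, the blind forecast that the transition state would be central does not hold: the transition state is early.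

Which way has charge gone by then? Partner B has given up 0.16 e of charge at the transition state, and partner A has taken up 0.16 e of charge at the transition state.

The energies remain, and their convention needs stating. Unless something else is named, barriers are counted from the complex of the two partners and given in electronic energy, in the gas phase, at ωB97M-V/def2-TZVP//B3LYP-D3(BJ)/def2-SVP. What does it cost to bend the two molecules into their saddle-point shapes? The electronic distortion energy of partner B at B3LYP-D3(BJ)/def2-SVP in the gas phase, 7.9 kcal/mol, is smaller than that of partner A, 27.1 kcal/mol. Against that cost stands an electronic interaction energy of -25.4 kcal/mol between the two distorted partners at the transition state at B3LYP-D3(BJ)/def2-SVP in the gas phase. What separates the two ends of the path? The calculation has a reaction energy of -37.1 kcal/mol in electronic energy between the minima at the two ends of the path at ωB97M-V/def2-TZVP//B3LYP-D3(BJ)/def2-SVP in the gas phase.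

How high is the climb, and how much does the answer depend on the method? Keeping the structures of the saddle point and of the minima on both sides as B3LYP-D3(BJ)/def2-SVP gave them, the barrier in electronic energy above the complex of the two partners in the gas phase is 18.2 kcal/mol at B3LYP-D3(BJ)/def2-SVP, 15.6 kcal/mol at B3LYP-D3(BJ)/6-31G(d), 19.0 kcal/mol at PBE0-D3(BJ)/def2-TZVP, 21.7 kcal/mol at ωB97X-D/def2-SVP and 21.5 kcal/mol at ωB97M-V/def2-TZVP. The blind forecast of 14.0 kcal/mol for the barrier in electronic energy above the complex of the two partners at ωB97M-V/def2-TZVP//B3LYP-D3(BJ)/def2-SVP in the gas phase came out 7.5 kcal/mol too low.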